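The azide `COC(=O)[N:5]=[N+:9]=[N-:3]` carries a methoxycarbonyl group on N5, at one end of its chain of three nitrogen atoms; N3 stands at the other end, and N9 lies between them. The alkene `O=[N+]([O-])[CH:4]=[CH2:6]`, nitroethene, carries a nitro group on C4, while C6 is a methylene end with two hydrogens. The product is `COC(=O)[N:5]1[N:9]=[N:3][C@H:4]([N+](=O)[O-])[CH2:6]1`. As drawn, from left to right, this step is a 1,3-dipolar cycloaddition of an azide to an alkene.

The product is a five-membered ring of three nitrogen atoms and two carbon atoms. Two bonds are new on the product side. N5-C6 forms between the end of the azide that bears the methoxycarbonyl group and the methylene end of the alkene. N3-C4 forms between the free end of the azide and the carbon that bears the nitro group. No bond is gone as drawn, and C6-C4 and N5-N9 each drop to a single bond. In the azide, N9 is drawn with a positive formal charge and N3 with a negative one; in the ring, both are drawn uncharged, joined by the ring's one double bond. N5 in the ring has three neighbours: N9, C6 and the carbonyl carbon. C4 bears the nitro group and one hydrogen, and it is drawn as a stereocentre of one defined configuration.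

Each reaction energy is taken between the separate, relaxed molecules of the two sides; the comparison is of electronic energies in the gas phase; only the level of the energy changes: the geometries are those of B3LYP-D3(BJ)/def2-SVP. This step's reaction energy reads -26.7 kcal/mol at B3LYP-D3(BJ)/def2-SVP and -20.2 kcal/mol at B3LYP-D3(BJ)/def2-TZVP; the shift is +6.5 kcal/mol. Within the class, over 636 counted steps, the shift has a median of +6.8 kcal/mol, eight of ten from +6.1 kcal/mol to +8.1 kcal/mol; this step, one of those counted, lies inside that span. For a further step of this class, add 6.8 kcal/mol to the value at B3LYP-D3(BJ)/def2-SVP, and the result estimates its reaction energy at B3LYP-D3(BJ)/def2-TZVP, usually to within 1.3 kcal/mol (how far the span above reaches from its median); that margin is on the change of level alone. This step by the rule: -26.7 kcal/mol plus 6.8 kcal/mol comes to -19.9 kcal/mol, where B3LYP-D3(BJ)/def2-TZVP gives -20.2 kcal/mol, 0.3 kcal/mol away, inside the margin.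

How often such an estimate holds was counted on some computed cases of the class; for further cases it may hold less often.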